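The ethyl member: `CC[N+:2](=[CH2:9])[O-:8].C[C:3]#[C:6]Br>>CC[N:2]1[CH2:9][C:6](Br)=[C:3](C)[O:8]1`. The (methoxycarbonyl)methyl member: `COC(=O)C[N+:2](=[CH2:9])[O-:8].C[C:3]#[C:6]Br>>COC(=O)C[N:2]1[CH2:9][C:6](Br)=[C:3](C)[O:8]1`. One class holds both reactions shown: taken from left to right as drawn, either one is a 1,3-dipolar cycloaddition of a nitrone to an alkyne.

Same in both members: the alkyne on the left-hand side, with a methyl group on C3, bromine on C6 and a triple bond C6-C3 between them; and the nitrone unit beside it, where N2 is formally positive, doubly bonded to the methylene carbon C9 and singly bonded to O8, which is formally negative. The right-hand side of each member is one molecule, a five-membered ring running N2, C9, C6, C3, O8 and back to N2, with both formal charges gone. Two bonds are new there: C9-C6 and O8-C3. No bond between the labelled atoms is gone: C9-N2 drops to a single bond, and C6-C3 drops to a double bond.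

The one changed group is the substituent on N2: an ethyl group in the ethyl member, and in the (methoxycarbonyl)methyl member a methylene carbon carrying the ester group. On the left-hand side it stands on N2, an atom whose bonds change, next to C9 and O8. On the right-hand side it stands on the ring nitrogen N2, again between C9 and O8. The ester group itself is further off, one carbon removed from N2.

Lower means further towards the negative; at 1.0 kcal/mol or less apart, two reaction energies are too close to call; one definition serves both members: right-hand side less left-hand side, taken between the separate, relaxed molecules of the two sides; the same structures, those optimised at B3LYP-D3(BJ)/def2-SVP, are used at both levels; the reaction energies compared are electronic ones, for the gas phase. The ethyl member's reaction energy at B3LYP-D3(BJ)/def2-SVP amounts to -55.0 kcal/mol, the (methoxycarbonyl)methyl member's to -59.8 kcal/mol: a difference of 4.8 kcal/mol, and the (methoxycarbonyl)methyl member lies lower. At B3LYP-D3(BJ)/def2-TZVP the reaction energy of the ethyl member is -48.6 kcal/mol and that of the (methoxycarbonyl)methyl member -52.0 kcal/mol; the two differ by 3.4 kcal/mol, with the (methoxycarbonyl)methyl member the lower. The (methoxycarbonyl)methyl member's reaction energy less the ethyl member's equals the energy of an exchange on paper, in which the (methoxycarbonyl)methyl member's reaction runs forwards and the ethyl member's backwards. The step from B3LYP-D3(BJ)/def2-SVP to B3LYP-D3(BJ)/def2-TZVP changes the reaction energy of the ethyl member by +6.4 kcal/mol and that of the (methoxycarbonyl)methyl member by +7.8 kcal/mol; the difference between the two changes by 1.4 kcal/mol, from -4.8 kcal/mol to -3.4 kcal/mol. For 301 pairs from 307 reactions of the class, one reaction energy shifts by 7.6 kcal/mol and a pair's difference by 0.6 kcal/mol (median sizes); in eight pairs out of ten the difference changes by 1.0 kcal/mol at most; 193 pairs can be ranked at B3LYP-D3(BJ)/def2-SVP, and at B3LYP-D3(BJ)/def2-TZVP the ranking is unchanged in 177, reversed in none and lost, as too close, in 16; this pair is part of that count. Given a further pair from this class, take the difference at B3LYP-D3(BJ)/def2-TZVP to be its value at B3LYP-D3(BJ)/def2-SVP: within 1.0 kcal/mol of that value eight times out of ten; in 177 of the 193 ranked pairs the lower member stays the same; single reaction energies are shifted at least twice as much, 7.6 kcal/mol against 0.6 kcal/mol in the median; what is measured is the change of level, not the error of either level. In this pair the difference changes by 1.4 kcal/mol, outside the rule's 1.0 kcal/mol; the (methoxycarbonyl)methyl member stays the lower member, at B3LYP-D3(BJ)/def2-SVP and at B3LYP-D3(BJ)/def2-TZVP.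

How often such an estimate holds was counted on some computed cases of the class; for further cases it may hold less often.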